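`[CH2:9]=[S+:6][O-:3].O=C/[CH:2]=[CH:1]/c1ccco1>>O=C[C@H:2]1[CH2:9][S:6][O:3][C@@H:1]1c1ccco1`

`[CH2:9]=[S+:6][O-:3].CC/[CH:1]=[CH:2]/C=O>>CC[C@@H:1]1[O:3][S:6][CH2:9][C@H:2]1C=O`

One class holds both reactions shown: taken from left to right as drawn, either one is a 1,3-dipolar cycloaddition of a sulfine (a thiocarbonyl oxide) to an alkene.

The single change between the two structures is the group on C1: the 2-furyl member carries a 2-furyl group there, the ethyl member an ethyl group. On the left-hand side of each reaction stand two molecules. One is the sulfine common to both members, with its methylene carbon C9 doubly bonded to S6, a formal positive charge on S6 and a formal negative charge on O3. The other is an alkene with a double bond between C1 and C2 and a formyl group on C2. On the right-hand side stands one molecule, a ring of five atoms running C1, C2, C9, S6, O3 and back to C1. In both members the new bonds are C9-C2 and O3-C1. C9-S6 drops to a single bond, C2-C1 drops to a single bond, and the formal charges on S6 and O3 are gone. The changed group is bonded directly to C1, an atom whose bonds change: on the left-hand side C1 is an alkene carbon, on the right-hand side the ring carbon bearing O3. The 2-furyl group joins C1 through a carbon of its own ring, the ethyl group through its methylene carbon.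

Right-hand side less left-hand side, taken between the separate, relaxed molecules of the two sides: that is either member's reaction energy; the structures of reactants and products were optimised once, in the gas phase, and both media use them; lower means more negative or less positive, and a lower member is named only where the two differ by more than 1.0 kcal/mol; neither the kind of energy nor the level changes: each number is an electronic reaction energy at B3LYP-D3(BJ)/def2-SVP. For the reaction energy in the gas phase the calculation returns -34.7 kcal/mol for the 2-furyl member and -41.2 kcal/mol for the ethyl member; the ethyl member's reaction energy is the lower of the two, by 6.5 kcal/mol. In a conductor-like polarizable continuum model of acetonitrile the 2-furyl member shows a reaction energy of -30.6 kcal/mol, the ethyl member one of -37.5 kcal/mol; the two differ by 6.9 kcal/mol, with the ethyl member the lower. The ethyl member's reaction energy less the 2-furyl member's equals the energy of an exchange on paper, in which the ethyl member's reaction runs forwards and the 2-furyl member's backwards. On going from the gas phase to the conductor-like model of acetonitrile the reaction energy of the 2-furyl member shifts by +4.1 kcal/mol, the one of the ethyl member by +3.7 kcal/mol; the difference reads -6.5 kcal/mol in the gas phase and -6.9 kcal/mol in the conductor-like model of acetonitrile and so changes by 0.4 kcal/mol. For 480 pairs from 376 reactions of the class, the median shift of a reaction energy is 3.4 kcal/mol in size, the median change of a difference 0.6 kcal/mol; eight in ten differences change by 1.1 kcal/mol or less; of 374 pairs with a lower member in the gas phase, that member is still the lower in the conductor-like model of acetonitrile in 338, the other one in none, and the call is too close in 36; that count includes this pair. For a pair of the class that was not counted, the difference in the gas phase serves as the estimate in the conductor-like model of acetonitrile, to within 1.1 kcal/mol eight times out of ten; the ranking is kept in 338 of 374 ranked pairs; for a single reaction energy the median shift is 3.4 kcal/mol, two times the difference's 0.6 kcal/mol or more; the 1.1 kcal/mol reflects how the differences scatter, not how accurate the continuum model is. The rule, applied to this pair, misses by 0.4 kcal/mol, within the 1.1 kcal/mol allowed; the ethyl member stays the lower member, in the gas phase and in the conductor-like model of acetonitrile.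

How often such an estimate holds was counted on some computed cases of the class; for further cases it may hold less often.

A basis as small as def2-SVP describes oxidised sulfur poorly. On the same geometries the more reliable ωB97M-V/def2-TZVP gives gas-phase reaction energies of -28.2 kcal/mol for the 2-furyl member and -33.4 kcal/mol for the ethyl member.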